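In `C[N+:5](C)([O-:7])[CH2:9][CH2:2]C1CC1>>C[N:5](C)[OH:7].C1CC1[CH:2]=[CH2:9]`, N5 carries two methyl groups, the oxygen O7 and the methylene carbon C9. N5 bears the formal positive charge and O7 the formal negative one. C9 is joined to C2, and C2 carries the cyclopropyl ring, H2 and one further hydrogen.

As drawn, from left to right, this step is a Cope elimination.

What stands on each side? The left side holds one molecule, the amine oxide `C[N+](C)([O-])CCC1CC1`. The right side holds two: the hydroxylamine `CN(C)O` and the alkene `C=CC1CC1`, which is vinylcyclopropane.

Which bonds are new and which are gone? H2-O7 forms, a new bond on the product side, as H2 passes from C2 to O7. H2-C2 breaks. C9-N5 breaks too, which parts the carbon fragment from the nitrogen fragment. C2-C9 rises to a double bond.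

Where do the formal charges stand on the product side? N5 and O7 are both neutral in the hydroxylamine, with O7 bearing the former H2.

All energies are electronic energies in the gas phase; one set of geometries, optimised at B3LYP-D3(BJ)/def2-SVP, serves both levels; a reaction energy is the difference between the separate, relaxed molecules of the two sides.

The reaction energy of this step is 5.3 kcal/mol at B3LYP-D3(BJ)/def2-SVP, 3.4 kcal/mol at B3LYP-D3(BJ)/def2-TZVP, a shift of -1.9 kcal/mol.

Over 61 counted steps of this class, the same change of level shifts the reaction energy by -3.0 kcal/mol in the median, by -4.3 kcal/mol to -2.0 kcal/mol in eight of ten; this step, one of those counted, lies over that span.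

For a further step in this class, take 3.0 kcal/mol off the value at B3LYP-D3(BJ)/def2-SVP, and the result estimates its reaction energy at B3LYP-D3(BJ)/def2-TZVP, allowing 1.3 kcal/mol (how far the span above reaches from its median); it is the shift's spread that the margin measures: how near either level comes to the true value is another matter.

For this step the rule yields 5.3 kcal/mol less 3.0 kcal/mol, that is 2.3 kcal/mol; the value computed at B3LYP-D3(BJ)/def2-TZVP is 3.4 kcal/mol; 1.1 kcal/mol apart, inside the margin; a step beyond the span's end nearer the median can still lie inside the margin, which is the span's longer side.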